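`[CH2:7]=[S+:8][O-:1].COC(=O)[CH:3]=[CH2:4]`

The methoxycarbonyl group sits on C3 of the alkene, beside the methylene end C4; the other partner has two hydrogens on C7, with S8 in the middle and O1 at the end: `[CH2:7]=[S+:8][O-:1].COC(=O)[CH:3]=[CH2:4]>>COC(=O)[C@H:3]1[CH2:7][S:8][O:1][CH2:4]1`. The step drawn here, read from left to right, is a 1,3-dipolar cycloaddition of a sulfine (a thiocarbonyl oxide) to an alkene. The sulfine is a three-atom chain of carbon, sulfur and oxygen, drawn with a positive charge on S8 and a negative charge on O1. The alkene is methyl acrylate, with one hydrogen on C3 beside its ester group. The product `COC(=O)[C@@H:3]1[CH2:4][O:1][S:8][CH2:7]1` is a single neutral molecule, a saturated ring of five atoms: C3, C7, S8, O1, C4. Two bonds form: the new bond C7-C3 joins the carbon end of the sulfine to the ester-bearing carbon, and the new bond O1-C4 joins its oxygen end to the methylene end. C7-S8 drops to a single bond, and C3-C4 drops to a single bond. C3 is a stereocentre in the product, drawn as one configuration.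

One set of geometries, optimised at B3LYP-D3(BJ)/def2-SVP, serves both levels; the energies are electronic, in the gas phase; reaction energies are differences between the separate, relaxed molecules of the two sides. This step's reaction energy reads -44.0 kcal/mol at B3LYP-D3(BJ)/def2-SVP and -26.1 kcal/mol at B3LYP-D3(BJ)/def2-TZVP; the shift is +17.9 kcal/mol. Among the 512 steps counted for this class, the median shift is +18.3 kcal/mol and eight of ten fall between +17.3 kcal/mol and +19.8 kcal/mol; among those counted, this step lies inside that span. As to a further step of the class, the reaction energy at B3LYP-D3(BJ)/def2-TZVP is estimated as the one at B3LYP-D3(BJ)/def2-SVP plus 18.3 kcal/mol, with a margin of 1.5 kcal/mol, as far as that span reaches from the median; the margin tells how well the one level can stand in for the other in this class, not how accurate either is. Applied to this step, the rule turns -44.0 kcal/mol into -25.7 kcal/mol (plus 18.3 kcal/mol); the calculation at B3LYP-D3(BJ)/def2-TZVP has -26.1 kcal/mol, 0.4 kcal/mol away, inside the margin.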